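The reactant `[H]/N=[CH:3]/[C:9](C)(C)[CH2:2][O:1]C` carries an imine group whose carbon, C3, is bonded to the quaternary carbon C9. C9 bears two methyl groups and the methylene carbon C2, and C2 is bonded to the oxygen O1 of a methoxy group. The products are the alkene `C[C:9](C)=[CH2:2]` and the imidate `[H]/N=[CH:3]\[O:1]C`. Setting the two sides next to each other shows what has to change. C3-O1 forms. C9-C3 breaks. C2-O1 breaks. C9-C2, drawn single in the reactant, rises to a double bond in the alkene. The four atoms O1, C2, C9 and C3 make up a ring of four atoms at the saddle point, and the methoxy oxygen changes its partner from the methylene carbon to the imine carbon.

What would one expect from the structures alone? The forecaster reasoned that a four-centre shift which severs two single bonds at once should be disfavoured by its orbital topology. It reasoned that the ring would be tight and would carry charge separation, with the imine carbon as electrophile and the ether oxygen as nucleophile. The forecaster thought that the two methyl groups on C9 would help somewhat by supporting the developing alkene character. It thought that the imine nitrogen would make C3 a reasonable acceptor for the oxygen. The barrier was nonetheless expected to be very high. For the geometry, the forecaster argued that attack of the oxygen on the imine carbon should come ahead of its release from the methylene carbon. The forecaster concluded that C3-O1 would be further along than C2-O1 and would be the shorter of the two partial bonds to oxygen.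

How long are the partial bonds at the saddle point? The calculation gives lengths of 1.59 Å for C3-O1 and 1.86 Å for C9-C3 and 1.88 Å for C2-O1 at the transition state. On the forming bond to oxygen: the forecast of 1.90 Å for C3-O1 was 0.31 Å too long. On the breaking bond to oxygen: the forecast of 2.05 Å for C2-O1 was 0.17 Å too long.

How far has each bond changed? A convention is needed for that question: bond orders are Wiberg bond orders in the IAO basis and charges are IAO charges, at B3LYP-D3(BJ)/def2-SVP on the data set's geometries. The calculation gives C3-O1 with a bond order of 0.68 at the transition state and C2-O1 with a bond order of 0.43. In shares of the change between the two sides, C3-O1 has made 64% of its change in bond order, and C2-O1 has made 55% of its change in bond order. On these two bonds to oxygen: the blind forecast that C3-O1 would be further along than C2-O1 at the transition state has the numbers leaning in its favour: they put C3-O1 ahead, though not by enough on every measure for a firm call. On the breaking carbon-carbon bond: C9-C3 has made 45% of its change in bond order at the transition state. At the transition state, C3-O1 is further along than C9-C3. The bond that becomes the alkene double bond appears as C9-C2 with a bond order of 1.24 at the transition state. Across the ring, the three forming and breaking bonds have made 54% of their change in bond order on average, and this is a central transition state. The calculation also gives a synchronicity of 0.91 at the transition state.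

Where does the charge sit in the ring? The calculation gives C3 with a charge of 0.19 e at the transition state and O1 with a charge of -0.34 e.

The remaining question is the cost in energy, and the convention is this: what follows is electronic energy at B3LYP-D3/TZVP in the gas phase wherever nothing else is named, with each barrier counted from the reactant as the data set optimised it on its own. The RGD1 data set gives the energies, at B3LYP-D3/TZVP; ours, on the set's geometries, are the bond orders and charges, at B3LYP-D3(BJ)/def2-SVP; the set assigned the saddle point to this reaction with a trained classifier, and it reports no path followed from it at a DFT level. For the forward step the calculation gives a barrier of 72.9 kcal/mol in electronic energy at B3LYP-D3/TZVP in the gas phase (above the reactant as the data set optimised it on its own). On that height: the blind forecast of 53.0 kcal/mol for the barrier in electronic energy at B3LYP-D3/TZVP in the gas phase (above the reactant as the data set optimised it on its own) was 19.9 kcal/mol too low. Comparing the two sides, the calculation gives a reaction energy of 8.4 kcal/mol in electronic energy at B3LYP-D3/TZVP in the gas phase (between the molecules of the two sides, each as the data set optimised it on its own). For the back reaction of alkene and imidate the calculation gives a 64.5 kcal/mol reverse barrier in electronic energy at B3LYP-D3/TZVP in the gas phase (above the separate products, each as the data set optimised it on its own).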